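Could you take me through this step, `O=[C:7]=[CH:9]/[CH:6]=[CH:2]\[CH:3]=[CH:5]/C1CCC1>>O=[C:7]1[CH:9]=[CH:6][CH:2]=[CH:3][C@H:5]1C1CCC1`, and tell me how hard it is?

Start with what sits at the two ends of the chain. C7 carries the oxygen through a double bond and is doubly bonded to C9 as well. At the other end, C5 bears a hydrogen and a cyclobutyl group, a four-membered ring, and is doubly bonded to C3. Between the two ends run C9, C6, C2 and C3, each with one hydrogen.

As drawn, from left to right, this step is a six-electron ring closure of a dienylketene to a cyclohexa-2,4-dienone.

Now compare the two drawings. C7-C5 forms, and it is the one new bond: it closes a six-membered ring of C7, C9, C6, C2, C3 and C5. No bond breaks as drawn. The rest of the change is a shift along the chain. C7-C9, C6-C2 and C3-C5 each drop to a single bond, while C9-C6 and C2-C3 each rise to a double bond. The cyclobutyl group stays on C5, which ends up with four single bonds.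

That leaves several open questions. How close have the two ends come at the saddle point? How far has the shift along the chain gone by then? What charges do the two ends carry? How high is the barrier, and where does the step end?

Take the distance, where the calculation places C7-C5 at 2.20 Å at the transition state and C7-C5 at 1.53 Å at the product end of the path. By bond order is meant the Wiberg bond order in the IAO basis, by charge the IAO charge, at B3LYP-D3(BJ)/def2-SVP. The new link stands at C7-C5 with a bond order of 0.30 at the transition state, and C7-C5 has covered 30% of the way to its product bond order. Along the chain, the bonds headed for double bonds stand as C9-C6 with a bond order of 1.28 and C2-C3 with a bond order of 1.27. The bonds headed for single bonds stand as C7-C9 with a bond order of 1.45, C6-C2 with a bond order of 1.55 and C3-C5 with a bond order of 1.52. The saddle point is early, and along the path the bonds change in one stage.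

Next, the two ends of the new bond. At the outset there is 0.44 e on C7 at the reactant end of the path and -0.13 e on C5. Beside these stand 0.39 e on C7 at the transition state and -0.17 e on C5.

Now for the climb itself. What follows is electronic energy at B3LYP-D3(BJ)/def2-TZVP on geometries from B3LYP-D3(BJ)/def2-SVP in the gas phase wherever nothing else is named, with each barrier counted from the minimum at the reactant end of the path. The calculation gives a barrier in electronic energy above the minimum at the reactant end of the path at B3LYP-D3(BJ)/def2-TZVP//B3LYP-D3(BJ)/def2-SVP in the gas phase that comes to 12.5 kcal/mol. What about surroundings around the molecule? Going from the gas phase to the SMD (solvation model based on density) continuum model of acetonitrile at B3LYP-D3(BJ)/def2-SVP, in electronic energy, moves the barrier, counted from the minimum at the reactant end of the path, by 0.2 kcal/mol, which counts as about the same.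

The step closes with a reaction energy of -24.4 kcal/mol in electronic energy between the minima at the two ends of the path at B3LYP-D3(BJ)/def2-TZVP//B3LYP-D3(BJ)/def2-SVP in the gas phase.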